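`[N-:9]=[N+:5]=[O:2].CC(=O)O[CH:8]=[C:3](C)C`

Which bonds have to be made and broken among O2, N5, N9, C3 and C8? Read them off the reaction as drawn: `[N-:9]=[N+:5]=[O:2].CC(=O)O[CH:8]=[C:3](C)C>>CC(=O)O[C@H:8]1[O:2][N:5]=[N:9][C:3]1(C)C`. The step drawn here, read from left to right, is a 1,3-dipolar cycloaddition of nitrous oxide to an alkene.

Two bonds form, O2-C8 and N9-C3. Does anything break outright? In the drawing, nothing does: O2-N5 drops to a single bond, and C8-C3 drops to a single bond. The two nitrogens carry a double bond on both sides of the arrow.

Now take the molecules one at a time. What is the partner on the left? Nitrous oxide, `[N-:9]=[N+:5]=[O:2]`, is a chain of three atoms: N9 at one end with a formal negative charge, N5 in the middle with a formal positive charge, and O2 at the other end. The other molecule, `CC(=O)O[CH:8]=[C:3](C)C`, is an alkene with its double bond between C8 and C3. What sits at those two carbons? C8 bears one hydrogen and the single-bonded oxygen of an acetate group, while C3 bears two methyl groups and no hydrogen. You can see where each end of the chain goes: O2 to the carbon with the acetate oxygen, N9 to the carbon with the two methyl groups. At the saddle point the reacting atoms form a ring of five atoms.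

And the product, `CC(=O)O[C@H:8]1[O:2][N:5]=[N:9][C:3]1(C)C`? It holds a new five-membered ring. The formal charges on N9 and N5 are gone, C3 bears N9 along with its two methyl groups, and C8 bears two oxygens and one hydrogen.

Electronic energies in the gas phase, barriers from the separated molecules; both levels on geometries from B3LYP-D3(BJ)/def2-SVP. +5.3 kcal/mol: by so much this step's barrier moves from B3LYP-D3(BJ)/def2-SVP, 24.0 kcal/mol, to ωB97M-V/def2-TZVP, 29.3 kcal/mol. For that change the class's median is +4.9 kcal/mol over 75 steps computed alike; eight of ten lie between +3.8 kcal/mol and +5.8 kcal/mol; this step lies inside that span. Add the class's median to a barrier at B3LYP-D3(BJ)/def2-SVP: in eight of ten or more of these steps the sum lay within 1.1 kcal/mol of the barrier at ωB97M-V/def2-TZVP; on a next step of the class allow for as much. On this step itself 24.0 kcal/mol with the median added gives 28.9 kcal/mol, 0.4 kcal/mol from the 29.3 kcal/mol at ωB97M-V/def2-TZVP: within that allowance.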